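Look at what sits on the reacting atoms in this reaction: `COC[C:9]#[C:7][C:3](C)(C)[O:4][S:5]C>>COC[C:9](=[C:7]=[C:3](C)C)[S@:5](C)=[O:4]`. C3 carries two methyl groups, C9 carries a methoxymethyl group, and S5 carries one methyl group. As drawn, from left to right, this step is a [2,3]-sigmatropic rearrangement of a propargylic sulfenate to an allenyl sulfoxide. What do you have on the left? An open chain with a carbon-carbon triple bond between C9 and C7. C7 is joined to C3, C3 bears O4, and O4 is joined to S5, with the oxygen standing between carbon and sulfur. What do you have on the right? An allene: C9, C7 and C3 stand in a row, joined by two double bonds. C9 bears the methoxymethyl group and S5, and S5 bears its methyl group and O4, with its configuration drawn as a defined one. Which bond is new? C9-S5 forms, joining the far end of the former triple bond to sulfur. Which bond is gone? C3-O4 breaks, and O4 stays on S5 alone. The drawing also changes C9-C7, which drops from a triple to a double bond, while C7-C3 rises to a double bond and O4-S5 rises to a double bond. On the right, C3 bears its two methyl groups and has C7 as its sole other partner. Reaction energies are differences between the reactant and the product, each at its lowest located minimum; electronic energies in the gas phase are used throughout; the geometries come from B3LYP-D3(BJ)/def2-SVP and stay the same at both levels. This step's reaction energy reads -0.1 kcal/mol at M06-2X/def2-TZVP and -2.3 kcal/mol at ωB97M-V/def2-TZVP; the shift is -2.2 kcal/mol. For this class (138 counted steps), the median shift is -2.6 kcal/mol, with eight of ten between -3.4 kcal/mol and -1.9 kcal/mol; among those counted, this step lies inside that span. With a further step of this class in hand, the estimate of the reaction energy at ωB97M-V/def2-TZVP is the value at M06-2X/def2-TZVP less 2.6 kcal/mol, with a margin of 0.8 kcal/mol (how far that span reaches from its median); it is the shift's spread that the margin measures: how near either level comes to the true value is another matter. This step by the rule: -0.1 kcal/mol less 2.6 kcal/mol comes to -2.7 kcal/mol, where ωB97M-V/def2-TZVP gives -2.3 kcal/mol; the difference, 0.4 kcal/mol, is inside the margin; taken over unchanged, the value at M06-2X/def2-TZVP would lie 2.2 kcal/mol from the one at ωB97M-V/def2-TZVP.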